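Let us start at the reactant end, where you have two separate molecules and every bond is still as drawn. One partner is `[H]/N=C(C)/[N+:2](C)=[C-:8]/[H]`. Look at C8 in it: it carries one hydrogen and a formal negative charge, and it is drawn with a double bond to N2, which carries the formal positive charge, a methyl group and the carbon of the imine unit. The other partner is methane, `[CH4:3]`, where C3 holds H3 and three further hydrogens. The product is `[H]/N=C(\C)[N:2](C)[CH2:8][CH3:3]`.

What has to happen between these two ends? Compare the drawings. C8-H3 forms and C8-C3 forms, while C3-H3 breaks. So a single carbon atom takes up both ends of one carbon-hydrogen bond of methane, and the formal charges on C8 and N2 are gone in the product. In the drawings C8-N2 drops to a single bond. The three reacting atoms, C8, C3 and H3, make a ring of three atoms at the transition state.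

That leaves you with several questions. How do the three bonds change along the path, in one go or in separate phases? Where on the path does the transition state lie? How far has each of the two new bonds come there? And how high is the climb?

Two conventions are needed to follow the path. For the bonds, by bond order is meant the Wiberg bond order in the IAO basis, by charge the IAO charge. For the energies, unless something else is named, an energy here is an electronic energy at B3LYP-D3(BJ)/def2-SVP in the gas phase, and a barrier is counted from the complex of the two partners.

Now step onto the path near its reactant end and look at where H3 and C3 stand relative to C8, and at what methane still holds of its own bond: at 2% of the stretch of the path in which the bonds change the electronic energy at B3LYP-D3(BJ)/def2-SVP in the gas phase is 2.6 kcal/mol above the complex of the two partners, with C8-H3 at 2.03 Å (bond order 0.06), C8-C3 at 2.86 Å (0.05), C3-H3 at 1.10 Å (0.91).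

How do the changes unfold from here? The calculation finds that along the path the bonds change in one stage. You can locate each bond by its midpoint. For the bond that methane gives up, C3-H3 is half changed at 57% of the stretch of the path in which the bonds change. For the two bonds that C8 takes on, C8-H3 is half changed at 58% of that stretch, and C8-C3 is half changed at 62% of that stretch.

Where is the top? In the calculation the transition state lies at 63% of that stretch. What does that say about its character? Here judged by how far the bond changes have come, the transition state is late. Now compare the members of the three-atom ring at that point. Which of the two bonds to C8 has come further? The calculation gives that C8-H3 is further along than C8-C3 at the transition state. And set against the breaking bond, at the transition state, C8-C3 is less advanced than C3-H3.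

How high is that top? The path itself gives a barrier of 21.7 kcal/mol in electronic energy above the complex of the two partners at B3LYP-D3(BJ)/def2-SVP in the gas phase. On the same geometries, a second method gives a barrier of 29.3 kcal/mol in electronic energy above the complex of the two partners at ωB97M-V/def2-TZVP//B3LYP-D3(BJ)/def2-SVP in the gas phase.

Finally, go past the top and look once again at the same three distances, above all at the one between the two carbon atoms and at what remains between C3 and H3: at 73% of the stretch of the path in which the bonds change the electronic energy at B3LYP-D3(BJ)/def2-SVP in the gas phase is 17.3 kcal/mol above the complex of the two partners, with C8-H3 at 1.12 Å (bond order 0.83), C8-C3 at 2.27 Å (0.69), C3-H3 at 1.72 Å (0.11).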